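Start with what is drawn, `COc1ccc(-[c:9]2[n:3][s:1][c:5](=O)[o:8]2)o1>>COc1ccc([C:9]#[N+:3][S-:1])o1.O=[C:5]=[O:8]`, and ask what can be read from it before any number enters. The reactant holds two five-membered rings joined by a single bond: a furan with a methoxy group, and a ring built from carbon, nitrogen, sulfur, carbon and oxygen. On the second ring, C9 bears the furan and stands between N3 and O8. C5 stands between S1 and O8 and carries a doubly bonded oxygen outside the ring. As drawn, from left to right, this step is a loss of carbon dioxide from a 1,3,4-oxathiazol-2-one to a nitrile sulfide. Two bonds break as drawn, C9-O8 and S1-C5. C5-O8 rises to a double bond. C9-N3 is drawn as a triple bond on the product side, where N3 has a formal positive charge and S1 a formal negative one.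

The drawing ends there, and a sceptic wants to know what it leaves open. How high does the saddle point stand? From which starting point is that height counted? How does the number move when the structures stay and the level changes? Where does the step end?

To fix the terms of the count, energies are given in electronic energy at ωB97M-V/def2-TZVP//B3LYP-D3(BJ)/def2-SVP in the gas phase, unless something else is named, and a barrier is counted from the reactant at its lowest located minimum. For this saddle point the calculation finds a barrier in electronic energy above the reactant at its lowest located minimum at ωB97M-V/def2-TZVP//B3LYP-D3(BJ)/def2-SVP in the gas phase that comes to 39.5 kcal/mol.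

A sceptic stops at the zero. The path has an end of its own on the reactant side, and the minimum found there is a starting point in its own right. That starting point gives the same saddle point a barrier in electronic energy above the minimum at the reactant end of the path at ωB97M-V/def2-TZVP//B3LYP-D3(BJ)/def2-SVP in the gas phase that comes to 38.7 kcal/mol.

Now the method. The geometries come from one recipe, and the energy may come from another. What happens when the structures stay fixed and only the energy recipe is exchanged? With the saddle point and the minima on both sides kept as optimised at B3LYP-D3(BJ)/def2-SVP, the barrier in electronic energy above the reactant at its lowest located minimum in the gas phase comes to 33.1 kcal/mol at B3LYP-D3(BJ)/def2-SVP, 37.2 kcal/mol at M06-2X/6-311+G(d,p), 38.8 kcal/mol at PBE0-D3(BJ)/def2-TZVP, 39.3 kcal/mol at ωB97X-D/def2-SVP and 39.5 kcal/mol at ωB97M-V/def2-TZVP.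

How far does each value stand from the one at the geometry's own level? For one comparison, going from B3LYP-D3(BJ)/def2-SVP to M06-2X/6-311+G(d,p)//B3LYP-D3(BJ)/def2-SVP, in electronic energy in the gas phase, raises the barrier, counted from the reactant at its lowest located minimum, by 4.1 kcal/mol. For another, going from B3LYP-D3(BJ)/def2-SVP to PBE0-D3(BJ)/def2-TZVP//B3LYP-D3(BJ)/def2-SVP, in electronic energy in the gas phase, raises the barrier, counted from the reactant at its lowest located minimum, by 5.7 kcal/mol. And for the last pair, going from B3LYP-D3(BJ)/def2-SVP to ωB97X-D/def2-SVP//B3LYP-D3(BJ)/def2-SVP, in electronic energy in the gas phase, raises the barrier, counted from the reactant at its lowest located minimum, by 6.2 kcal/mol.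

Height is one question, and the end of the path is another. Where does the step lead? The step shows a 7.8 kcal/mol reaction energy in electronic energy between the minima at the two ends of the path at B3LYP-D3(BJ)/def2-SVP in the gas phase. It also has a 17.2 kcal/mol reaction energy in electronic energy between the minima at the two ends of the path at ωB97M-V/def2-TZVP//B3LYP-D3(BJ)/def2-SVP in the gas phase.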